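`Clc1ccccc1-[n:6]1[n:1][cH:7][n:3][n:5]1`

Look at the tetrazole ring as drawn, before anything happens. You count five ring atoms: four nitrogens and one carbon. N6 carries a chlorophenyl group, whose chlorine stands on the ring carbon next to the one bonded to N6. C7 carries a hydrogen and is bonded to N1 and N3. N5 is bonded to N6 and N3.

Which bonds have to go? Here is the step: `Clc1ccccc1-[n:6]1[n:1][cH:7][n:3][n:5]1>>Clc1ccccc1[N-:6][N+:1]#[CH:7].[N:3]#[N:5]`. Compare the two sides and you find that two ring bonds break, C7-N3 and N6-N5. N3 and N5 leave as a molecule of their own. What stays is an open chain running from the aryl carbon through N6 and N1 to C7, with a negative formal charge on N6 and a positive one on N1. The step drawn here, read from left to right, is a loss of dinitrogen from a 2-substituted tetrazole to a nitrile imine.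

Where do the structures come from? The saddle point and the minima on both sides were optimised at B3LYP-D3(BJ)/def2-SVP in the gas phase, and every other level here is a single point on those structures. So you have two open questions. How high is the barrier? And how far does that number differ from level to level?

One convention comes before any number: the setting, unless another is named: electronic energy, B3LYP-D3(BJ)/def2-SVP, the gas phase, with a barrier measured from the reactant at its lowest located minimum. For the geometry's own level, the calculation gives a barrier that comes to 37.2 kcal/mol in electronic energy above the reactant at its lowest located minimum at B3LYP-D3(BJ)/def2-SVP in the gas phase, beside a reaction energy that comes to 17.5 kcal/mol in electronic energy between the separate, relaxed molecules of the two sides at B3LYP-D3(BJ)/def2-SVP in the gas phase.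

Now take B3LYP-D3(BJ)/6-31G(d). Your single point returns a barrier that comes to 37.6 kcal/mol in electronic energy above the reactant at its lowest located minimum at B3LYP-D3(BJ)/6-31G(d)//B3LYP-D3(BJ)/def2-SVP in the gas phase, beside a reaction energy that comes to 19.5 kcal/mol in electronic energy between the separate, relaxed molecules of the two sides at B3LYP-D3(BJ)/6-31G(d)//B3LYP-D3(BJ)/def2-SVP in the gas phase. In electronic energy in the gas phase, the change from B3LYP-D3(BJ)/def2-SVP to B3LYP-D3(BJ)/6-31G(d)//B3LYP-D3(BJ)/def2-SVP moves the barrier, counted from the reactant at its lowest located minimum, by 0.4 kcal/mol: the two values count as about the same.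

What about B3LYP-D3(BJ)/def2-TZVP? Here you read a barrier that comes to 34.6 kcal/mol in electronic energy above the reactant at its lowest located minimum at B3LYP-D3(BJ)/def2-TZVP//B3LYP-D3(BJ)/def2-SVP in the gas phase, beside a reaction energy that comes to 11.2 kcal/mol in electronic energy between the separate, relaxed molecules of the two sides at B3LYP-D3(BJ)/def2-TZVP//B3LYP-D3(BJ)/def2-SVP in the gas phase. In electronic energy in the gas phase, the change from B3LYP-D3(BJ)/def2-SVP to B3LYP-D3(BJ)/def2-TZVP//B3LYP-D3(BJ)/def2-SVP lowers the barrier, counted from the reactant at its lowest located minimum, by 2.6 kcal/mol.

And with another functional? Take M06-2X/6-31G(d). This single point returns a barrier that comes to 47.1 kcal/mol in electronic energy above the reactant at its lowest located minimum at M06-2X/6-31G(d)//B3LYP-D3(BJ)/def2-SVP in the gas phase, beside a reaction energy that comes to 22.0 kcal/mol in electronic energy between the separate, relaxed molecules of the two sides at M06-2X/6-31G(d)//B3LYP-D3(BJ)/def2-SVP in the gas phase. In electronic energy in the gas phase, the change from B3LYP-D3(BJ)/def2-SVP to M06-2X/6-31G(d)//B3LYP-D3(BJ)/def2-SVP raises the barrier, counted from the reactant at its lowest located minimum, by 9.9 kcal/mol.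

Two levels remain, ωB97X-D/def2-SVP and then ωB97X-D/def2-TZVP. The first of them brings a barrier that comes to 48.5 kcal/mol in electronic energy above the reactant at its lowest located minimum at ωB97X-D/def2-SVP//B3LYP-D3(BJ)/def2-SVP in the gas phase, beside a reaction energy that comes to 24.5 kcal/mol in electronic energy between the separate, relaxed molecules of the two sides at ωB97X-D/def2-SVP//B3LYP-D3(BJ)/def2-SVP in the gas phase. In electronic energy in the gas phase, the change from B3LYP-D3(BJ)/def2-SVP to ωB97X-D/def2-SVP//B3LYP-D3(BJ)/def2-SVP raises the barrier, counted from the reactant at its lowest located minimum, by 11.3 kcal/mol. The second brings a barrier that comes to 46.1 kcal/mol in electronic energy above the reactant at its lowest located minimum at ωB97X-D/def2-TZVP//B3LYP-D3(BJ)/def2-SVP in the gas phase, beside a reaction energy that comes to 18.4 kcal/mol in electronic energy between the separate, relaxed molecules of the two sides at ωB97X-D/def2-TZVP//B3LYP-D3(BJ)/def2-SVP in the gas phase. In electronic energy in the gas phase, the change from B3LYP-D3(BJ)/def2-SVP to ωB97X-D/def2-TZVP//B3LYP-D3(BJ)/def2-SVP raises the barrier, counted from the reactant at its lowest located minimum, by 8.9 kcal/mol.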